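A student asks: when the ester group on this ring moves, which neighbouring carbon does it land on, and how high is the barrier each way?

Let us begin with what the drawing shows. Here is the starting molecule: `CO[C:1](=O)[C@:8]1(C)[CH:7]=[CH:2][C:5](c2ccco2)=[CH:6]1`. The ring is five-membered, and its atoms, going round, are C8, C7, C2, C5 and C6. C8 carries a methyl group and the ester group, whose carbonyl carbon is C1. The ring neighbours of C8 are C7 and C6, and each of them bears one hydrogen. C5 carries the furyl group and is bonded to C6. C7 is bonded to C2, which bears one hydrogen too. The ring double bonds as drawn are C7-C2 and C5-C6.

Now the fork. In both paths C1-C8 breaks, and the methyl group stays on C8. The two paths differ in where C1 lands. One is the shift towards the group, in which C1-C6 forms: `CO[C:1](=O)[C@:8]1(C)[CH:7]=[CH:2][C:5](c2ccco2)=[CH:6]1>>CO[C:1](=O)[C@@H:6]1[C:8](C)=[CH:7][CH:2]=[C:5]1c1ccco1`. C6 stands directly beside C5, the carbon with the furyl group. Here C8-C7 rises to a double bond and C5-C2 rises to a double bond, while C6-C5 drops to a single bond and C2-C7 drops to a single bond. The other is the shift to the remote carbon, in which C1-C7 forms: `CO[C:1](=O)[C@:8]1(C)[CH:7]=[CH:2][C:5](c2ccco2)=[CH:6]1>>CO[C:1](=O)[C@H:7]1[C:8](C)=[CH:6][C:5](c2ccco2)=[CH:2]1`. C7 has C2 between itself and C5. Here C8-C6 rises to a double bond and C2-C5 rises to a double bond, while C7-C2 drops to a single bond and C5-C6 drops to a single bond.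

What would one expect from the structures alone? The forecaster reasoned that the ester group would migrate as an electron-accepting group. The forecaster pictured the ring at the transition state as a chain with cationic character. It reasoned that positive charge would gather on the two ends and the central carbon of that chain. For the shift to C7 the chain would run from C7 through C2, C5 and C6 to C8, and that would put C5 with its furyl group in the middle. The forecaster argued that the furyl group would then feed electron density into a charge-bearing position. For the shift to C6 the chain would run from C6 through C5, C2 and C7 to C8, and C5 would stand at a nearly neutral position. It reasoned that the donation of the furyl group would then be largely wasted. The forecaster expected that the shift to the remote carbon would have the lower barrier, by a moderate margin.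

The level is ωB97M-V/def2-TZVP//B3LYP-D3(BJ)/def2-SVP in the gas phase and the energies are given in electronic energy, unless something else is named; a barrier is counted from the reactant at its lowest located minimum. The blind forecast that the shift to the remote carbon path would have the lower barrier does not hold: the barrier in electronic energy above the reactant at its lowest located minimum at ωB97M-V/def2-TZVP//B3LYP-D3(BJ)/def2-SVP in the gas phase on the shift to the remote carbon path, 31.7 kcal/mol, is higher than that on the shift towards the group path, 30.3 kcal/mol. Concerning the margin, the blind forecast of 2.5 kcal/mol for the gap by which the shift to the remote carbon path would lie below the other, both barriers taken in electronic energy above the reactant at its lowest located minimum at ωB97M-V/def2-TZVP//B3LYP-D3(BJ)/def2-SVP in the gas phase, came out 3.9 kcal/mol too large.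

Now to the saddle points themselves, one path at a time. By bond order is meant the Wiberg bond order in the IAO basis, at B3LYP-D3(BJ)/def2-SVP. Begin with the path that ends on C6. Its saddle point shows C1-C6 at 1.85 Å and C1-C8 at 1.86 Å at the transition state of the shift towards the group path. The two forming and breaking bonds have made 49% of their change in bond order on average. C1-C8 and C1-C6 are about equally far along at the transition state of the shift towards the group path, and the same structure has a synchronicity of 0.96 at the transition state of the shift towards the group path.

Turn to the path that ends on C7. Its saddle point has C1-C7 at 1.91 Å and C1-C8 at 1.91 Å at the transition state of the shift to the remote carbon path. The two forming and breaking bonds have made 49% of their change in bond order on average. This structure comes with a synchronicity of 0.88 at the transition state of the shift to the remote carbon path. The transition state is central in both paths.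

Set the two paths side by side. The shift towards the group path is favoured over the shift to the remote carbon path, of the paths computed, and the barrier in electronic energy above the reactant at its lowest located minimum at ωB97M-V/def2-TZVP//B3LYP-D3(BJ)/def2-SVP in the gas phase of the shift to the remote carbon path lies 1.4 kcal/mol above that of the shift towards the group path. Beyond the saddle points lie the two products. The reaction energy in electronic energy between the separate, relaxed molecules of the two sides at ωB97M-V/def2-TZVP//B3LYP-D3(BJ)/def2-SVP in the gas phase on the shift towards the group path, -4.4 kcal/mol, is lower than that on the shift to the remote carbon path, -3.3 kcal/mol.

What sets the two saddle points apart? Start with the bond that both paths break: C1-C8 at the transition state of the shift to the remote carbon path, 1.91 Å, is longer than that bond at the transition state of the shift towards the group path, 1.86 Å. As for overall progress, the mean share of their change in bond order that the two forming and breaking bonds have made at the transition state of the shift towards the group path, 49%, and that at the transition state of the shift to the remote carbon path, 49%, are about the same. On the balance between the two changing bonds, the synchronicity at the transition state of the shift to the remote carbon path, 0.88, is smaller than that at the transition state of the shift towards the group path, 0.96. There is also a second pair of barriers to set beside these: the barrier in electronic energy above the reactant at its lowest located minimum at B3LYP-D3(BJ)/def2-SVP in the gas phase on the shift towards the group path, 27.3 kcal/mol, is lower than that on the shift to the remote carbon path, 29.0 kcal/mol.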